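The bonds to be made and broken are read off `C=[C:7](N)[N:3](N)[C:8](=O)[OH:5]>>C=[C:7](N)[OH:5].N[N:3]=[C:8]=O`: C7-O5 forms, and N3-C7 and C8-O5 break. Its class: steps of two public data sets, computed anew, in which bonds between the same elements form, break and change their order in the same pattern. The reactant `C=[C:7](N)[N:3](N)[C:8](=O)[OH:5]` is one neutral molecule, a carbamic acid with no formal charge on any atom. Its nitrogen N3 carries three groups and no hydrogen: a terminal amino group, the alkene carbon C7 and the carboxyl carbon C8. C7 bears, beside N3, an amino group of its own and a methylene end joined to it by a carbon-carbon double bond. C8 bears, beside N3, a carbonyl oxygen by a double bond and the hydroxyl oxygen O5 by a single bond. The four reacting atoms are thus linked in one chain, O5, C8, N3, C7, by three single bonds in the reactant, and O5 and C7 stand at its two ends. At the saddle point the reacting atoms form a ring of four atoms. The hydrogen on O5 stays on O5 as drawn, and no bond to hydrogen changes in the step. The nitrogen-nitrogen bond at N3, the carbon-carbon double bond at C7, the amino group on C7 and the carbonyl oxygen on C8 are likewise unchanged as drawn. One molecule gives two. In `C=[C:7](N)[OH:5]`, an enol, C7 now bears the hydroxyl group through the new bond C7-O5 in place of N3. In `N[N:3]=[C:8]=O`, an isocyanate, N3-C8 rises to a double bond, so N3 is left with two neighbours, the terminal amino nitrogen and C8, and C8 with two double bonds, one to N3 and one to its carbonyl oxygen. Barriers from the minimum at the reactant end of the path, in electronic energy, in the gas phase, on geometries optimised at B3LYP-D3(BJ)/def2-SVP. This step's barrier reads 83.0 kcal/mol at M06-2X/def2-TZVP and 81.1 kcal/mol at ωB97M-V/def2-TZVP, a move by -1.9 kcal/mol. Of its class 143 steps are computed alike: for them that move has a median of -3.2 kcal/mol, and eight of ten lie between -3.8 kcal/mol and -2.0 kcal/mol: this step lies over the upper end of that span. The barrier at M06-2X/def2-TZVP with the class's median added came within 1.2 kcal/mol of the barrier at ωB97M-V/def2-TZVP in eight of ten or more of these steps: allow for as much on a next step of the class. For this step the sum did not come within the allowance: 79.8 kcal/mol, 1.3 kcal/mol from its barrier at ωB97M-V/def2-TZVP; taken as it is, the barrier at M06-2X/def2-TZVP misses that at ωB97M-V/def2-TZVP by 1.9 kcal/mol; this step is itself among the 143 steps counted.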